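The question: in `O=[N+]([O-])c1cccc([C@:7]2(C(F)(F)F)[CH2:4][C:2](=O)[O:3]2)c1>>O=[C:2]=[CH2:4].O=[N+]([O-])c1cccc([C:7](C(F)(F)F)=[O:3])c1`, which bonds change, what stands at the reacting atoms, and how high is the barrier of the step? The step drawn here, read from left to right, is a [2+2] cycloreversion of a beta-lactone to a ketene and a carbonyl compound.

Two bonds have to be broken, C4-C7 and O3-C2, and no bond has to be made between atoms that are apart in the reactant. C4-C2 rises to a double bond, and C7-O3 rises to a double bond. The reactant `O=[C:2]1[CH2:4][C@:7](c2cccc([N+](=O)[O-])c2)(C(F)(F)F)[O:3]1` holds one four-membered ring, whose members in order are C2, C4, C7 and O3. C2 is the carbonyl carbon of the lactone: inside the ring it is bonded to C4 and O3, and outside the ring it bears a doubly bonded oxygen that carries no label and stays on C2. C4 is a methylene carbon with two hydrogens, and it links C2 to C7. O3 is the ring oxygen, bonded to C2 and C7. C7 is a quaternary carbon and a stereocentre: beyond C4 and O3 it bears a trifluoromethyl group and a phenyl ring. That phenyl ring carries a nitro group meta to C7, drawn with a positive charge on nitrogen and a negative charge on one oxygen. The trifluoromethyl group, the phenyl ring and the nitro group stand outside the list of bonds that change, and they are drawn alike on both sides.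

The four-membered ring is gone, and two molecules stand in its place. One is the ketene `[CH2:4]=[C:2]=O`, where C2 now has two double bonds, one to C4 and one to its oxygen, and C4 is a methylene end. The other is the ketone `[O:3]=[C:7](c1cccc([N+](=O)[O-])c1)C(F)(F)F`, where C7 bears O3 as its carbonyl oxygen, has three neighbours and is no longer a stereocentre.

In this class one molecule passes through the saddle point; level, geometries and harmonic frequencies: B3LYP-D3(BJ)/def2-SVP; an ideal gas, 298.15 K, 1 atm; barriers count from the reactant at its lowest located minimum.

A Gibbs free energy of activation adds to the electronic barrier the changes in zero-point energy, thermal enthalpy and, times minus the temperature, entropy.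

In electronic energy 53.0 kcal/mol, in free energy 49.8 kcal/mol: this reaction's correction comes to -3.2 kcal/mol.

The entropy term alone comes to -0.8 kcal/mol: a single molecule keeps its translation and nearly all its rotation on the way to the saddle point.

Four in five of 166 counted reactions of the class show a correction from -4.2 kcal/mol to -2.7 kcal/mol, median -3.4 kcal/mol; here it lies inside that range.

For a further reaction of the class: its electronic barrier less 3.4 kcal/mol, margin 0.8 kcal/mol: enough in at least four of five counted reactions.

Here: 49.6 kcal/mol with the median correction, 49.8 kcal/mol by the calculation: 0.2 kcal/mol apart, inside the margin.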